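Start with what the drawings show. In `C[C:5]#[CH:1]` the triple bond runs between C5, which carries a methyl group, and C1, the terminal carbon with its own hydrogen. In `[H]/N=N\[CH:3](C)[NH2:4]` the carbon C3 carries four different things: a methyl group, the hydrogen H3, the amino nitrogen N4 with the hydrogen H4 on it, and a diazene unit whose outer nitrogen bears a hydrogen. The products are `C[CH:5]=[CH2:1]` and `[H]/N=N\[C:3](C)=[N:4]\[H]`.

Comparing the two sides tells which bonds have to change. C3-H3 breaks and N4-H4 breaks, so the amine partner gives up two hydrogens from neighbouring atoms. C5-H3 forms and C1-H4 forms, so both hydrogens end up on the alkyne, one on each carbon. Between the donor atoms, C3-N4 rises to a double bond. In the alkyne, C5-C1 is drawn triple on the left and double on the right. The diazene unit and both methyl groups are drawn unchanged. At the saddle point the reacting atoms C3, H3, C5, C1, H4 and N4 form a ring of six atoms.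

The saddle point and the minima on both sides were optimised at B3LYP-D3(BJ)/def2-SVP; every other level is a single point on those structures. A convention is needed here: unless something else is named, an energy here is an electronic energy at B3LYP-D3(BJ)/def2-SVP in the gas phase, and a barrier is counted from the separated molecules.

How high is the climb for handing over two hydrogens in one step, and what number does each level attach to it? For this hydrogen transfer, with the saddle point and the minima on both sides kept as optimised at B3LYP-D3(BJ)/def2-SVP, the barrier in electronic energy above the separated molecules in the gas phase comes to 30.5 kcal/mol at B3LYP-D3(BJ)/def2-SVP, 35.7 kcal/mol at B3LYP/def2-SVP, 41.5 kcal/mol at M06-2X/def2-TZVP and 41.3 kcal/mol at ωB97M-V/def2-TZVP.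

What does the reaction return once propene and the imine have separated? At the geometry's own level the calculation finds a -19.9 kcal/mol reaction energy in electronic energy between the separate, relaxed molecules of the two sides at B3LYP-D3(BJ)/def2-SVP in the gas phase. Leaving out the dispersion term in the name of the level gives a -19.9 kcal/mol reaction energy in electronic energy between the separate, relaxed molecules of the two sides at B3LYP/def2-SVP//B3LYP-D3(BJ)/def2-SVP in the gas phase. Next in the list stands a -14.9 kcal/mol reaction energy in electronic energy between the separate, relaxed molecules of the two sides at M06-2X/def2-TZVP//B3LYP-D3(BJ)/def2-SVP in the gas phase. The fourth entry is a -16.8 kcal/mol reaction energy in electronic energy between the separate, relaxed molecules of the two sides at ωB97M-V/def2-TZVP//B3LYP-D3(BJ)/def2-SVP in the gas phase.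

How far does each barrier stand from that of the level used for the geometry? Taking the levels in the same order, going from B3LYP-D3(BJ)/def2-SVP to B3LYP/def2-SVP//B3LYP-D3(BJ)/def2-SVP, in electronic energy in the gas phase, raises the barrier, counted from the separated molecules, by 5.2 kcal/mol. For the next one, going from B3LYP-D3(BJ)/def2-SVP to M06-2X/def2-TZVP//B3LYP-D3(BJ)/def2-SVP, in electronic energy in the gas phase, raises the barrier, counted from the separated molecules, by 11.1 kcal/mol. Finally, going from B3LYP-D3(BJ)/def2-SVP to ωB97M-V/def2-TZVP//B3LYP-D3(BJ)/def2-SVP, in electronic energy in the gas phase, raises the barrier, counted from the separated molecules, by 10.8 kcal/mol.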